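Let us start with what the forecaster had on the desk, and what it lacked. It had the two drawn structures, the list of bonds that change, and the question to be answered. It had no energy, no distance and no bond order from any calculation. You are in the same position for the next few minutes, so look at the drawing with me.

The reactant is `C=[C:2]([C:3](C)=O)/[C:6](O)=[CH:5]\N` and the product is `C=[C:2]=[C:6](O)[CH:5](N)[C:3](C)=O`. C3 is the carbonyl carbon of an acetyl group. In the reactant it hangs on C2, which also carries a terminal methylene group. C6 bears the hydroxy group and C5 bears the amino group. What has to happen? C3-C2 breaks and C3-C5 forms, so the acetyl group moves from one end of the chain C2, C6, C5 to the other end. In the drawing C6-C5 drops to a single bond and C6-C2 rises to a double bond, and C2 thereby becomes the middle carbon of an allene. The reacting atoms C2, C3, C5 and C6 form a ring of four atoms at the transition state.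

Now the reasoning from the structures alone. The forecaster pictured a bridging arrangement with C3 partly bonded to both ends of the chain. It reasoned that the amino and hydroxy groups would make C5 push electron density toward the carbonyl carbon. That push should bring the barrier down compared with a plain hydrocarbon case, the forecaster argued. It also thought that the small bridging ring and the loss of the conjugated system would keep the barrier high all the same. The forecaster judged the allene product to be the less stable side. From that it inferred that the transition state would look like the product. The breaking bond should then be stretched a long way, and the forming bond should already be fairly short by comparison.

So much for the reasoning without a computer. Where does C3 sit at the saddle point? Take the new bond to C5: the optimised structure has a C3-C5 distance of 1.80 Å at the transition state, against a C3-C5 distance of 1.54 Å at the product end of the path. The blind forecast of 2.05 Å for C3-C5 at the transition state came out 0.25 Å too long. Then the old bond to C2, which starts from a C3-C2 distance of 1.50 Å at the reactant end of the path and reaches a C3-C2 distance of 1.79 Å at the transition state. For this second distance, the forecast of 2.20 Å for C3-C2 came out 0.41 Å too long.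

How far along are the two bonds when you count electrons and leave the distances aside? A word on the bookkeeping: charges are IAO charges and bond orders are Wiberg bond orders in the IAO basis, at B3LYP-D3(BJ)/def2-SVP. On that footing the calculation finds a bond order of 0.61 for C3-C5 at the transition state and a bond order of 0.59 for C3-C2. Translated into progress, C3-C5 has made 66% of its change in bond order, while C3-C2 has made 43% of its change in bond order. Put the pair on one scale and the two forming and breaking bonds have made 55% of their change in bond order on average. On the position of the saddle point along the path, the blind forecast that the transition state would be late does not hold: the transition state is central.

What remains is the height of the climb. Before you hear an energy you need the convention: the level is ωB97M-V/def2-TZVP//B3LYP-D3(BJ)/def2-SVP in the gas phase and the energies are given in electronic energy, unless something else is named; a barrier is counted from the minimum at the reactant end of the path. The shift of the acetyl group comes with a reaction energy in electronic energy between the minima at the two ends of the path at ωB97M-V/def2-TZVP//B3LYP-D3(BJ)/def2-SVP in the gas phase that comes to 15.8 kcal/mol. To get over the four-membered arrangement the molecule faces a 67.2 kcal/mol barrier in electronic energy above the minimum at the reactant end of the path at ωB97M-V/def2-TZVP//B3LYP-D3(BJ)/def2-SVP in the gas phase. The blind forecast of 37.0 kcal/mol for the barrier in electronic energy above the minimum at the reactant end of the path at ωB97M-V/def2-TZVP//B3LYP-D3(BJ)/def2-SVP in the gas phase came out 30.2 kcal/mol too low.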